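A: Take the step as drawn: `O=C(N(C1CC1)[C@]([CH:4]=[CH2:9])(C(=O)NCC=C)CC)c1cnccc1.c1(ccc([C:2]#[N+:7][O-:5])cc1)F>>CC[C@]([C@H:4]1[CH2:9][C:2](=[N:7][O:5]1)c1ccc(cc1)F)(N(C1CC1)C(=O)c1cccnc1)C(NCC=C)=O`. On the alkene, C4 carries a hydrogen and is bonded to a carbon that also bears an ethyl group, the carbonyl of an amide whose nitrogen carries an allyl group, and a nitrogen bearing a cyclopropyl group and a pyridinecarbonyl group. C9 is a terminal methylene.

B: And the other reactant?

A: C2 carries the fluorophenyl ring and is triply bonded to N7, which bears O5. N7 has a formal positive charge and O5 a formal negative one.

B: What has to change between the two sides?

A: C9-C2 forms, and C4-O5 forms. C4-C9 becomes single. The C2-N7 triple bond of the reactant is a double bond in the product. The product carries a five-membered ring holding one oxygen and one nitrogen, and the double bond of the allyl group is drawn the same on both sides. In kind, the step is a cycloaddition of a nitrile oxide to a terminal alkene.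

B: So the oxygen binds the substituted carbon and C2 binds the methylene. How long are those two new bonds at the saddle point?

A: The saddle point shows lengths of 2.12 Å for C9-C2 and 2.33 Å for C4-O5 in the transition state.

B: And in the product?

A: That structure has C9-C2 measuring 1.50 Å at the path's end and a C4-O5 distance of 1.44 Å at the product end.

B: Distances between different atom pairs are hard to compare. Can we describe the bonding itself?

A: Here, GFN2-xTB provided the Wiberg bond orders and the charges.

B: Then which new bond has come further at the transition state?

A: The computation shows a bond order of 0.28 for C9-C2 in the transition state and a bond order of 0.18 for C4-O5.

B: N7-O5 is drawn single on both sides. What happens to its bond order, and to those of the two multiple bonds?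

A: The same structure has a bond order of 1.67 for C4-C9, a bond order of 2.05 for C2-N7 and a bond order of 1.39 for N7-O5.

B: Which reactant gives up electrons?

A: The substrate has given up electron density at the transition state, and the fluorophenyl nitrile oxide has taken up electron density at the saddle point.

B: How high is the step?

A: Gas-phase electronic energy is meant, measured from the complex of the two partners. The source of the energies and coordinates is a neural network potential named OrbMol v2. The potential was built to copy ωB97M-V/def2-TZVPD. A small network taught on like steps at the potential's target DFT level corrected geometries and energies alike. This step has a 21.8 kcal/mol barrier. The start is one located arrangement of the partners, in one conformer, which need not be the lowest.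

B: And where does it finish?

A: It comes with a -41.9 kcal/mol reaction energy, from one end of the path to the other.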